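`C[N:2]=[N+:5]=[N-:1].COC[C:8]1=[CH:3]CCC1`

The ring in which the bonds change has five atoms at the saddle point: N2, N5 and N1 from one molecule, C3 and C8 from the other. Which molecules bring them? The reaction as drawn has to be read first: `C[N:2]=[N+:5]=[N-:1].COC[C:8]1=[CH:3]CCC1>>COC[C@@:8]12CCC[C@@H:3]1[N:2](C)[N:5]=[N:1]2`. As drawn, from left to right, this step is a 1,3-dipolar cycloaddition of an azide to an alkene.

The azide `C[N:2]=[N+:5]=[N-:1]` carries a methyl group on N2; its central atom N5 bears the positive formal charge and N1 the negative one. The alkene `COC[C:8]1=[CH:3]CCC1` has its double bond C3-C8 in a ring of five carbons, with a methoxymethyl group on C8 and one hydrogen on C3. The product is `COC[C@@:8]12CCC[C@@H:3]1[N:2](C)[N:5]=[N:1]2`. Two bonds form, N2-C3 and N1-C8. C3-C8 drops to a single bond, and N2-N5 drops to a single bond.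

None of this gives a height. How high is the saddle point, and how much of the number belongs to the level? The saddle point and the minima on both sides were optimised at B3LYP-D3(BJ)/def2-SVP, and each further level is a single point on those structures. Here the level is B3LYP-D3(BJ)/def2-SVP in the gas phase, energies are told in electronic energy and a barrier is measured from the separated molecules, save where something else is named.

What does a change of level do to the barrier? Start with the level that changes the basis set alone: set against B3LYP-D3(BJ)/def2-SVP, B3LYP-D3(BJ)/def2-TZVP//B3LYP-D3(BJ)/def2-SVP raises the barrier, counted from the separated molecules, by 4.6 kcal/mol; both barriers are in electronic energy in the gas phase. Now the remaining level: set against B3LYP-D3(BJ)/def2-SVP, B3LYP/6-31G(d)//B3LYP-D3(BJ)/def2-SVP raises the barrier, counted from the separated molecules, by 8.1 kcal/mol; both barriers are in electronic energy in the gas phase.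

Those are differences, and a sceptic also wants the heights themselves. The level of the geometry arrives at a barrier of 11.7 kcal/mol at B3LYP-D3(BJ)/def2-SVP in the gas phase, in electronic energy, above the separated molecules. Next in the same order stands a barrier of 16.3 kcal/mol at B3LYP-D3(BJ)/def2-TZVP//B3LYP-D3(BJ)/def2-SVP in the gas phase, in electronic energy, above the separated molecules. The last level yields a barrier of 19.8 kcal/mol at B3LYP/6-31G(d)//B3LYP-D3(BJ)/def2-SVP in the gas phase, in electronic energy, above the separated molecules.

The saddle point says nothing about the two ends of the step, so what separates those ends? The level of the geometry finds a -34.1 kcal/mol reaction energy at B3LYP-D3(BJ)/def2-SVP in the gas phase, in electronic energy, between the separate, relaxed molecules of the two sides. The second level comes to a -26.2 kcal/mol reaction energy at B3LYP-D3(BJ)/def2-TZVP//B3LYP-D3(BJ)/def2-SVP in the gas phase, in electronic energy, between the separate, relaxed molecules of the two sides. The third level closes with a -26.9 kcal/mol reaction energy at B3LYP/6-31G(d)//B3LYP-D3(BJ)/def2-SVP in the gas phase, in electronic energy, between the separate, relaxed molecules of the two sides. Outside that comparison, ωB97M-V/def2-TZVP, which benchmarks usually find more accurate, gives this step a barrier of 18.2 kcal/mol and a reaction energy of -36.4 kcal/mol on the same geometries.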